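A: The bonds to account for stand in `COC(=O)C[C:5](=[CH2:8])[C:7](C(=O)OC)=[N+:3]=[N-:1]>>COC(=O)C[C:5]1=[C:7](C(=O)OC)[N:3]=[N:1][CH2:8]1`. C8-N1 is the new bond, with the terminal nitrogen N1 closing onto the methylene end C8. C8-C5 and C7-N3 drop to single bonds, and C5-C7 rises to a double bond.

B: And N3-N1?

A: It is drawn double on both sides.

B: What ring comes out, and what does it carry?

A: The product has a five-membered ring of C5, C7, N3, N1 and C8. One ester group stands directly on C7, and C5 bears a methylene arm that ends in the second ester group. The step drawn here, read from left to right, is a 1,5-electrocyclisation of a vinyldiazo compound to a 3H-pyrazole.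

B: Where was the geometry found?

A: The saddle point and the minima on both sides were optimised at B3LYP-D3(BJ)/def2-SVP. Every other level is a single point on those geometries.

B: Then two questions are open. How high is the saddle point above `C=C(CC(=O)OC)C(=[N+]=[N-])C(=O)OC`, and how far does that number differ from level to level?

A: The level is B3LYP-D3(BJ)/def2-SVP in the gas phase and the energies are given in electronic energy, unless something else is named; a barrier is counted from the reactant at its lowest located minimum. The climb to the saddle point comes out as a barrier of 27.4 kcal/mol in electronic energy above the reactant at its lowest located minimum at B3LYP-D3(BJ)/def2-SVP in the gas phase.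

B: What about the same functional with another basis set?

A: That single point gives a barrier of 25.3 kcal/mol in electronic energy above the reactant at its lowest located minimum at B3LYP-D3(BJ)/6-31G(d)//B3LYP-D3(BJ)/def2-SVP in the gas phase.

B: And another functional with another basis set?

A: There the calculation has a barrier of 26.6 kcal/mol in electronic energy above the reactant at its lowest located minimum at PBE0-D3(BJ)/def2-TZVP//B3LYP-D3(BJ)/def2-SVP in the gas phase.

B: Now the two ends of the step. What separates `C=C(CC(=O)OC)C(=[N+]=[N-])C(=O)OC` from `COC(=O)CC1=C(C(=O)OC)N=NC1`?

A: On the geometry's own footing, the step has a -3.5 kcal/mol reaction energy in electronic energy between the separate, relaxed molecules of the two sides at B3LYP-D3(BJ)/def2-SVP in the gas phase. The first single point brings a -7.2 kcal/mol reaction energy in electronic energy between the separate, relaxed molecules of the two sides at B3LYP-D3(BJ)/6-31G(d)//B3LYP-D3(BJ)/def2-SVP in the gas phase. The second brings a -9.1 kcal/mol reaction energy in electronic energy between the separate, relaxed molecules of the two sides at PBE0-D3(BJ)/def2-TZVP//B3LYP-D3(BJ)/def2-SVP in the gas phase.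

B: Back to the barrier. Set each single point against the geometry's own level, in the same order. What is the shift for the first?

A: In electronic energy in the gas phase, the change from B3LYP-D3(BJ)/def2-SVP to B3LYP-D3(BJ)/6-31G(d)//B3LYP-D3(BJ)/def2-SVP lowers the barrier, counted from the reactant at its lowest located minimum, by 2.1 kcal/mol.

B: And for the second?

A: In electronic energy in the gas phase, the change from B3LYP-D3(BJ)/def2-SVP to PBE0-D3(BJ)/def2-TZVP//B3LYP-D3(BJ)/def2-SVP moves the barrier, counted from the reactant at its lowest located minimum, by 0.8 kcal/mol, which counts as about the same.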